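Which bonds change in `C[C:8]#[N+:7][S-:9].FC(F)(F)Oc1ccc([C:3]#[N:6])cc1>>C[c:8]1[n:7][s:9][c:3](-c2ccc(OC(F)(F)F)cc2)[n:6]1`, and what barrier does the step have?

Two bonds have to be made, C8-N6 and S9-C3, while C8-N7 and N6-C3, both drawn as triple bonds, end up as bonds of a ring. As drawn, from left to right, this step is a 1,3-dipolar cycloaddition of a nitrile sulfide to a nitrile.

Take the two molecules in turn. The nitrile sulfide `C[C:8]#[N+:7][S-:9]` is built on the chain C8, N7, S9. C8 carries a methyl group and is triple-bonded to N7, which bears a formal positive charge. S9 stands at the other end of the chain, joined to N7 by a single bond, and bears a formal negative charge. The nitrile `[N:6]#[C:3]c1ccc(OC(F)(F)F)cc1` is a benzene ring with two groups para to each other: a cyano group and a trifluoromethoxy group, whose oxygen links the ring to a carbon bearing three fluorines. C3 is the cyano carbon, attached to the benzene ring, and N6 is the cyano nitrogen, which carries no substituent. The reacting ends of the nitrile sulfide are C8 and S9, and they add across the cyano group: C8 bonds to N6 and S9 bonds to C3. Nothing is broken outright. The methyl group and the aryl ring are bystanders in the list of changing bonds. In the product `C[c:8]1[n:7][s:9][c:3](-c2ccc(OC(F)(F)F)cc2)[n:6]1`, what is new is a five-membered ring closed by C8-N6 and S9-C3, with the methyl group on C8 and the aryl ring on C3, and the ring is neutral as drawn.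

Electronic energies in the gas phase, barriers from the separated molecules; both levels on geometries from B3LYP-D3(BJ)/def2-SVP. The barrier of this step: 8.8 kcal/mol at M06-2X/def2-TZVP; 6.9 kcal/mol at ωB97M-V/def2-TZVP; the move, -1.9 kcal/mol. The 30 steps of its class computed alike show -1.8 kcal/mol in the median for that change, eight of ten between -1.9 kcal/mol and -1.0 kcal/mol: this step lies at the lower edge of that span. In eight of ten or more of these steps the class's median, added to the barrier at M06-2X/def2-TZVP, gave the barrier at ωB97M-V/def2-TZVP to within 0.8 kcal/mol: on a next step of the class computed alike allow for that much. For this step the sum is 7.0 kcal/mol and the barrier at ωB97M-V/def2-TZVP 6.9 kcal/mol: 0.1 kcal/mol apart, within the allowance; with nothing added the two barriers lie 1.9 kcal/mol apart; this step is one of the 30 steps counted.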